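`O=[S@:3]1[O:9][CH2:7][CH:2]=[CH:1][C@H:6]1c1cccc(Cl)c1`

Six reacting atoms form the ring in which the bonds change: S3, O9, C7, C2, C1 and C6, in that sequence, with C6 joined back to S3. S3 is a sulfur atom that also bears an oxygen outside the ring. O9 links S3 to the methylene carbon C7. C2 and C1 share the one carbon-carbon double bond of the ring. C6 carries a hydrogen and a chlorophenyl group, with the chlorine meta to the point of attachment. S3 and C6 are both drawn as stereocentres.

The reaction as drawn is `O=[S@:3]1[O:9][CH2:7][CH:2]=[CH:1][C@H:6]1c1cccc(Cl)c1>>O=[S:3]=[O:9].Clc1cccc(/[CH:6]=[CH:1]/[CH:2]=[CH2:7])c1`.

As drawn, from left to right, this step is a retro-hetero-Diels-Alder loss of sulfur dioxide from a sultine to a diene.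

C6-S3 and C7-O9 are the two bonds that break. Each of them ends on one atom of O9-S3, and O9-S3 rises to a double bond. C6-C1 rises to a double bond, and so does C2-C7. C1-C2 drops to a single bond. The four carbons C6, C1, C2 and C7 make up the diene, where the C6-C1 double bond is drawn trans and the chlorophenyl group stands on C6. S3 and O9 make up sulfur dioxide, along with the oxygen from outside the ring. Neither S3 nor C6 is a stereocentre in the products.

Along the path the bonds change in one stage. Now the path, with its energies and bond orders. What follows is electronic energy at B3LYP-D3(BJ)/def2-SVP in the gas phase wherever nothing else is named, with each barrier counted from the minimum at the reactant end of the path. The bond orders are of Wiberg's kind, in the IAO basis and the charges are IAO charges.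

The atoms to watch are those of the two breaking bonds. For C6-S3 and C7-O9, 1% into the stretch of the path in which the bonds change, the electronic energy at B3LYP-D3(BJ)/def2-SVP in the gas phase stands at 3.8 kcal/mol above the minimum at the reactant end of the path; C6-S3 is 1.94 Å long (bond order 0.73), C7-O9 is 1.45 Å long (0.91).

Where does the transition state lie? The transition state comes at 53% of the stretch of the path in which the bonds change.

How far have the bond changes come there? Judged by how far the bond changes have come at the transition state, 56% on average (under 40% early, over 60% late), the transition state is central; the per cent of the stretch says where it lies on the way, which is another measure. The ring of six reacting atoms has the endo shape in this transition state.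

How high does this transition state stand? The climb comes out as a barrier of 18.3 kcal/mol in electronic energy above the minimum at the reactant end of the path at B3LYP-D3(BJ)/def2-SVP in the gas phase. Beside it stands a barrier of 23.9 kcal/mol in electronic energy above the minimum at the reactant end of the path at ωB97M-V/def2-TZVP//B3LYP-D3(BJ)/def2-SVP in the gas phase.

What remains of C6-S3 and C7-O9 on the far side of the transition state? 98% into the stretch of the path in which the bonds change, the electronic energy at B3LYP-D3(BJ)/def2-SVP in the gas phase stands at 8.4 kcal/mol above the minimum at the reactant end of the path; C6-S3 is 2.71 Å long (bond order 0.08), C7-O9 is 2.62 Å long (0.05).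

The point at 98% of that stretch is not the path's end: its energy stands 2.4 kcal/mol above the minimum at the product end of the path. The step carries a reaction energy in electronic energy between the minima at the two ends of the path at B3LYP-D3(BJ)/def2-SVP in the gas phase that comes to 6.0 kcal/mol.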